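`C[N+:4](=[CH2:2])[CH-:3]/[CH:6]=[C:8](/C(F)F)[CH3:1]`

The bonds you have to make and break are H1-C2 and H1-C1, and you can read them off this reaction: `C[N+:4](=[CH2:2])[CH-:3]/[CH:6]=[C:8](/C(F)F)[CH3:1]>>C[N:4]([CH3:2])/[CH:3]=[CH:6]\[C:8](C(F)F)=[CH2:1]`. As drawn, from left to right, this step is a [1,6] shift of hydrogen from a methyl group, cis to the dipole on the far carbon of the vinyl group, to the methylene end of a vinyl azomethine ylide, giving an N-methyl-1-aminodiene.

What does the reactant hold? N4 bears a methyl group and a formal positive charge. It is double-bonded to the methylene carbon C2 and single-bonded to C3, which carries the formal negative charge. C3 is joined to C6, and C6 is double-bonded to C8. And what sits on C8? It bears a difluoromethyl group and the methyl carbon C1, and C1 holds H1.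

What is new in the product? The former H1 now stands on C2, so N4 is a neutral nitrogen with two methyl groups. N4-C2 drops to a single bond. C6-C3 rises to a double bond, C8-C6 drops to a single bond, and C1-C8 rises to a double bond. C1 is now a methylene end, and the formal charges are gone.

Geometries from B3LYP-D3(BJ)/def2-SVP; on them electronic energies in the gas phase, barriers from the reactant at its lowest located minimum. -1.1 kcal/mol: by so much this step's barrier moves from M06-2X/def2-TZVP, 9.5 kcal/mol, to ωB97M-V/def2-TZVP, 8.4 kcal/mol. The median move among 127 steps of its class computed alike is -0.6 kcal/mol; the middle eight tenths reach from -1.2 kcal/mol to 0.0 kcal/mol: this step lies inside that span. The barrier at ωB97M-V/def2-TZVP of a next step computed alike is estimated by its barrier at M06-2X/def2-TZVP with the class's median added, give or take 0.6 kcal/mol: the sum lay that near in eight of ten or more of the steps counted. The bare distance between this step's two barriers is 1.1 kcal/mol; after the median is added the sum, 8.9 kcal/mol, stands 0.5 kcal/mol away, within the allowance. This step does not belong to the 127 steps counted.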